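Notes to self on the chlorofuran plus dinitrile case. What the two paths share comes before anything else. Both begin from `Cl[c:8]1o[cH:1][cH:7][cH:4]1` and `N#C/[CH:3]=[CH:6]/C#N`. In the ring compound C8 bears the chlorine, C1 is the other carbon next to the ring oxygen, and C4 and C7 lie between them. In the alkene C3 and C6 each bear a cyano group and a hydrogen. Both paths make the same two new bonds: C8-C3 forms and C1-C6 forms. The drawn structures also show the same shuffle of the others: C8-C4 drops to a single bond, C7-C1 drops to a single bond, C3-C6 drops to a single bond, and C4-C7 rises to a double bond. In each case the reacting atoms form a ring of six atoms at the transition state.

The fork is only in the configuration at C3 and C6 of the bicyclic product. Path 1 gives `N#C[C@@H:6]1[C@H:1]2[CH:7]=[CH:4][C@:8](Cl)(O2)[C@H:3]1C#N`, path 2 gives `N#C[C@@H:6]1[C@@H:3](C#N)[C@:8]2(Cl)[CH:4]=[CH:7][C@H:1]1O2`. The two cyano groups stay on opposite sides of the C3-C6 bond in both products; what swaps is which of them goes which way relative to the oxygen bridge.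

Questions to keep open. How long are the new bonds at each saddle point? How far have they come? How high is each barrier, and how wide is the gap?

Path 1 geometry: the optimised saddle point has 2.11 Å for C8-C3 and 2.09 Å for C1-C6 at the transition state of path 1. For anything about bond change I need the definition, and the bond orders are of Wiberg's kind, in the IAO basis, at B3LYP-D3(BJ)/def2-SVP. With that in hand, C1-C6 and C8-C3 are about equally far along at the transition state of path 1, and on average the two forming bonds stand at 47% of their change in bond order at the transition state of path 1.

Path 2 geometry: here C1-C6 at the transition state of path 2, 2.03 Å, is shorter than C8-C3, 2.20 Å. As for progress, on average the two forming bonds stand at 47% of their change in bond order at the transition state of path 2.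

Where along the coordinate do the saddle points sit? By the calculation, the transition state is central in both paths.

Now the energies. The convention for these notes: unless something else is named, an energy here is an electronic energy at ωB97M-V/def2-TZVP on geometries from B3LYP-D3(BJ)/def2-SVP in the gas phase, and a barrier is counted from the separated molecules. From the common zero, the barrier in electronic energy above the separated molecules at ωB97M-V/def2-TZVP//B3LYP-D3(BJ)/def2-SVP in the gas phase on path 2, 16.2 kcal/mol, and that on path 1, 15.4 kcal/mol, are about the same. For the gap itself, the barrier in electronic energy above the separated molecules at ωB97M-V/def2-TZVP//B3LYP-D3(BJ)/def2-SVP in the gas phase of path 1 and that of path 2 lie 0.8 kcal/mol apart, which counts as about the same. The verdict as computed: path 1 and path 2 lie too close to name a winner.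

What sets the two saddle points apart, one question at a time. The bond at the chlorine-bearing carbon: C8-C3 at the transition state of path 2, 2.20 Å, is longer than that bond at the transition state of path 1, 2.11 Å. The bond at the hydrogen-bearing carbon next to the ring oxygen: C1-C6 at the transition state of path 1, 2.09 Å, is longer than that bond at the transition state of path 2, 2.03 Å. How evenly do the six bonds change? On that measure, the synchronicity at the transition state of path 1, 0.97, is larger than that at the transition state of path 2, 0.89.

What about the product side? There the reaction energy in electronic energy between the separate, relaxed molecules of the two sides at ωB97M-V/def2-TZVP//B3LYP-D3(BJ)/def2-SVP in the gas phase on path 2, -15.6 kcal/mol, and that on path 1, -16.3 kcal/mol, are about the same.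

One check for later, the barriers at the level of the geometries themselves: the barrier in electronic energy above the separated molecules at B3LYP-D3(BJ)/def2-SVP in the gas phase on path 2, 13.8 kcal/mol, and that on path 1, 13.4 kcal/mol, are about the same.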